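The forecaster thought at once of a carbene adding across a carbon-carbon double bond. The structures say this much without any reasoning: partner A is `[Cl:2][C:8][Cl:4]`, which bears Cl2, Cl4 and C8, and partner B is `C[C:5](C)=[CH:7]C=O`, which bears C5 and C7. In the product `CC1(C)[C@H](C=O)C1(Cl)Cl` the carbon C8 is joined to both C5 and C7, so a three-membered ring closes. C5 carries two methyl groups, and C7 carries a hydrogen and the aldehyde group.

Which end of the double bond would the carbene carbon reach for? The forecaster reasoned that the empty orbital of the carbene would seek the pi electrons of the alkene. It reasoned that positive character would then build up on C5, where the two methyl groups could steady it. The forecaster concluded that C8 would lean toward C7, and it expected the contact to C7 to be the shorter of the two at the saddle point.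

How high would the barrier be, and where on the path would the saddle point lie? The forecaster argued that additions of this kind should release a great deal of energy and should therefore have an early transition state with both new contacts still long. It thought that the aldehyde group would make the alkene poorer in electrons and would push the barrier up. It expected the two methyl groups to make up for a good part of that. The barrier it had in mind was counted from the complex of the two molecules.

Now to the optimised saddle point, in which the aldehyde's carbonyl group is s-cis to the reacting double bond. What is the distance on the side of the methyl groups? The geometry has a C8-C5 distance of 2.36 Å at the transition state, against a C8-C5 distance of 1.50 Å at the product end of the path. The blind forecast of 2.55 Å for C8-C5 at the transition state is 0.19 Å longer than the calculated value.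

What is the distance on the aldehyde side? There the structure shows a C8-C7 distance of 2.70 Å, and the closed ring has a C8-C7 distance of 1.52 Å at the product end of the path. On this contact, the blind forecast of 2.20 Å for C8-C7 at the transition state is 0.50 Å shorter than the calculated value. The guess that the contact to C7 would be the shorter of the two at the saddle point does not hold.

How far has the bonding come at that point? A word on terms is needed for that: by bond order is meant the Wiberg bond order in the IAO basis, by charge the IAO charge, at B3LYP-D3(BJ)/def2-SVP. In the calculation, C8-C5 has covered 16% of the way to its product bond order at the transition state, and C8-C7 has covered 14% of the way to its product bond order. The old double bond keeps a bond order of 1.54 for C5-C7. As to the place of the saddle point on the path, the blind forecast that the transition state would be early holds: the saddle point is early.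

Which way does charge move between the two molecules? The frontier orbitals come in here: the gap from the HOMO of partner A to the LUMO of partner B at B3LYP-D3(BJ)/def2-SVP, 5.4 eV, is larger than the gap from the HOMO of partner B to the LUMO of partner A at B3LYP-D3(BJ)/def2-SVP, 3.4 eV. At the saddle point itself, partner A has taken up 0.09 e of charge at the transition state.

What does it cost to bring the two molecules into shape? For the energies a convention has to be set: the level is ωB97M-V/def2-TZVP//B3LYP-D3(BJ)/def2-SVP in the gas phase and the energies are given in electronic energy, unless something else is named; a barrier is counted from the complex of the two partners. On the shapes, the electronic distortion energy of partner B at B3LYP-D3(BJ)/def2-SVP in the gas phase, 2.1 kcal/mol, is larger than that of partner A, 0.2 kcal/mol. Set against these costs stands an electronic interaction energy of -8.3 kcal/mol between the two distorted partners at the transition state at B3LYP-D3(BJ)/def2-SVP in the gas phase.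

What does the whole step release? Ring closure comes with a -59.5 kcal/mol reaction energy in electronic energy between the minima at the two ends of the path at ωB97M-V/def2-TZVP//B3LYP-D3(BJ)/def2-SVP in the gas phase.

How high is the climb out of the complex? The computed path has a 3.3 kcal/mol barrier in electronic energy above the complex of the two partners at ωB97M-V/def2-TZVP//B3LYP-D3(BJ)/def2-SVP in the gas phase. The blind forecast of 9.0 kcal/mol for the barrier in electronic energy above the complex of the two partners at ωB97M-V/def2-TZVP//B3LYP-D3(BJ)/def2-SVP in the gas phase lies 5.7 kcal/mol over the calculated value.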